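Bonds to make in `C[C:4]([CH:7]=[CH2:1])=[CH2:5].Fc1ccc(C[CH:9]=[O:8])cc1>>C[C:4]1=[CH:7][CH2:1][C@@H:9](Cc2ccc(F)cc2)[O:8][CH2:5]1`: C1-C9 forms and C5-O8 forms. Alongside these, C9-O8 drops to a single bond, C1-C7 drops to a single bond and C4-C5 drops to a single bond, while C7-C4 rises to a double bond. Reading the product, O8 stands between C9 and C5 in a six-membered ring, and C1, C7 and C4 complete it. C4 keeps its methyl group; C9 carries the side chain, a methylene linked to a fluorinated benzene ring. The step drawn here, read from left to right, is a hetero-Diels-Alder reaction of a diene with a heterodienophile. At the saddle point the reacting atoms form a ring of six atoms, and the shape is exo.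

The saddle point and the minima on both sides were optimised at B3LYP-D3(BJ)/def2-SVP, and every other level in these notes is a single point on those geometries. What does each level give for the climb to this one saddle point, and what for the reaction energy? Which way does each shift go, counted against the level of the geometries? For the energies, the setting, unless another is named: electronic energy, B3LYP-D3(BJ)/def2-SVP, the gas phase, with a barrier measured from the separated molecules.

The starting entry is a barrier of 19.6 kcal/mol in electronic energy above the separated molecules at B3LYP-D3(BJ)/def2-SVP in the gas phase. Beside it goes a reaction energy that comes to -29.3 kcal/mol in electronic energy between the separate, relaxed molecules of the two sides at B3LYP-D3(BJ)/def2-SVP in the gas phase.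

Now one basis set after another: the next level keeps the name of the method and changes the basis set alone. For the saddle point, the calculation has a barrier of 24.2 kcal/mol in electronic energy above the separated molecules at B3LYP-D3(BJ)/def2-TZVP//B3LYP-D3(BJ)/def2-SVP in the gas phase. Going from B3LYP-D3(BJ)/def2-SVP to B3LYP-D3(BJ)/def2-TZVP//B3LYP-D3(BJ)/def2-SVP, in electronic energy in the gas phase, raises the barrier, counted from the separated molecules, by 4.6 kcal/mol. For the two ends of the step, note a reaction energy that comes to -21.4 kcal/mol in electronic energy between the separate, relaxed molecules of the two sides at B3LYP-D3(BJ)/def2-TZVP//B3LYP-D3(BJ)/def2-SVP in the gas phase.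

Then one method after another, on that same basis set. The saddle point now stands at a barrier of 21.3 kcal/mol in electronic energy above the separated molecules at PBE0-D3(BJ)/def2-TZVP//B3LYP-D3(BJ)/def2-SVP in the gas phase. Going from B3LYP-D3(BJ)/def2-SVP to PBE0-D3(BJ)/def2-TZVP//B3LYP-D3(BJ)/def2-SVP, in electronic energy in the gas phase, raises the barrier, counted from the separated molecules, by 1.7 kcal/mol. The entry for the two ends is a reaction energy that comes to -31.7 kcal/mol in electronic energy between the separate, relaxed molecules of the two sides at PBE0-D3(BJ)/def2-TZVP//B3LYP-D3(BJ)/def2-SVP in the gas phase.

The last level on my list differs from the others in both its method and its basis set. Here the calculation arrives at a barrier of 26.0 kcal/mol in electronic energy above the separated molecules at ωB97X-D/6-311+G(d,p)//B3LYP-D3(BJ)/def2-SVP in the gas phase. Going from B3LYP-D3(BJ)/def2-SVP to ωB97X-D/6-311+G(d,p)//B3LYP-D3(BJ)/def2-SVP, in electronic energy in the gas phase, raises the barrier, counted from the separated molecules, by 6.4 kcal/mol. To close the list, the two ends of the step come with a reaction energy that comes to -28.5 kcal/mol in electronic energy between the separate, relaxed molecules of the two sides at ωB97X-D/6-311+G(d,p)//B3LYP-D3(BJ)/def2-SVP in the gas phase.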